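Look first at what sits on the reacting atoms. The reactant `[CH2:7]=[CH:3]/[CH:2]=[CH:6]\[CH:1]=[CH:8]/OC` is an open chain of six carbons with three double bonds, and a methoxy group stands on the end carbon C8. The other end, C7, is a plain methylene end. With labels the step is `CO/[CH:8]=[CH:1]\[CH:6]=[CH:2]/[CH:3]=[CH2:7]>>CO[C@H:8]1[CH2:7][CH:3]=[CH:2][CH:6]=[CH:1]1`. What has to happen? C7-C8 forms, so a six-membered ring closes. C7-C3, C2-C6 and C1-C8 each drop to a single bond. C3-C2 and C6-C1 each rise to a double bond. The product `CO[C@@H]1C=CC=CC1` carries the methoxy group on a ring carbon with four single bonds.

What would you expect from the drawing alone? The forecaster reasoned that six electrons would cycle through the six carbons in a single event. It thought that the middle double bond, drawn cis, would let the chain reach the ring shape by turning about single bonds alone. The forecaster argued that the oxygen lone pair on the terminus should ease the closure a little against a plain chain. For the reaction energy, it reasoned that trading one double-bond component for a new single bond should release energy. The forecaster held that the oxygen would forfeit its conjugation with the chain at C8, which should trim that release slightly.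

Now you need an energy, and a convention comes with it: unless something else is named, an energy here is an electronic energy at ωB97M-V/def2-TZVP on geometries from B3LYP-D3(BJ)/def2-SVP in the gas phase, and a barrier is counted from the reactant at its lowest located minimum. For this saddle point the calculation gives a barrier of 33.7 kcal/mol in electronic energy above the reactant at its lowest located minimum at ωB97M-V/def2-TZVP//B3LYP-D3(BJ)/def2-SVP in the gas phase. On the height of the climb, the blind forecast of 27.0 kcal/mol for the barrier in electronic energy above the reactant at its lowest located minimum at ωB97M-V/def2-TZVP//B3LYP-D3(BJ)/def2-SVP in the gas phase came out 6.7 kcal/mol too low. On the energy of the whole step, the blind forecast of -15.0 kcal/mol for the reaction energy in electronic energy between the separate, relaxed molecules of the two sides at ωB97M-V/def2-TZVP//B3LYP-D3(BJ)/def2-SVP in the gas phase came out 1.2 kcal/mol too high, which counts as a hit.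

Is that one number the barrier? It is one of several, so walk with me through the kinds of energy. According to the calculation, going from electronic energy to electronic energy with zero-point energy moves the barrier, counted from the reactant at its lowest located minimum, by 0.1 kcal/mol, which counts as about the same. One kind further, going from electronic energy to enthalpy lowers the barrier, counted from the reactant at its lowest located minimum, by 1.1 kcal/mol. The last kind on our walk is the one that you put into a rate expression. For this closure the calculation gives a barrier of 36.3 kcal/mol in free energy (harmonic, 1 M) above the reactant at its lowest located minimum at ωB97M-V/def2-TZVP//B3LYP-D3(BJ)/def2-SVP in the gas phase. The free energy of activation is the difference in free energy between the saddle point and the reactant. With the other treatment of the low modes, going from electronic energy to free energy (low modes after Grimme, 1 M) raises the barrier, counted from the reactant at its lowest located minimum, by 1.7 kcal/mol.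

What do other levels make of the same geometry? The calculation finds that the same saddle point gives a barrier in electronic energy above the reactant at its lowest located minimum in the gas phase of 31.7 kcal/mol at B3LYP-D3(BJ)/def2-SVP, 33.3 kcal/mol at B3LYP-D3(BJ)/def2-TZVP, 32.0 kcal/mol at ωB97M-V/def2-SVP and 33.7 kcal/mol at ωB97M-V/def2-TZVP. Against the geometry's own level, going from B3LYP-D3(BJ)/def2-SVP to B3LYP-D3(BJ)/def2-TZVP//B3LYP-D3(BJ)/def2-SVP, in electronic energy in the gas phase, raises the barrier by 1.6 kcal/mol. With the other functional, going from B3LYP-D3(BJ)/def2-SVP to ωB97M-V/def2-SVP//B3LYP-D3(BJ)/def2-SVP, in electronic energy in the gas phase, moves the barrier by 0.3 kcal/mol, which counts as about the same.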